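The one bond that has to be made in `CN(C)[C:6]([N-:2][N+:8]#[C:4]C)=[O:5]>>CN(C)[c:6]1[n:2][n:8][c:4](C)[o:5]1` is C4-O5, and the drawing shows no bond that has to be broken outright. Three further bonds change their order. C6-O5 drops to a single bond, C4-N8 drops from a triple to a double bond, and N2-C6 rises to a double bond. The reacting part of the reactant is an open chain of five atoms: C4, N8, N2, C6 and O5, linked in that sequence. Its two ends are C4 and O5, and these two atoms are unbonded in the reactant. C4 carries a methyl group and C6 carries a dimethylamino group through its nitrogen, and both groups stay on their carbons from one side of the arrow to the other. The link between N2 and N8 is present on both sides as well. The reactant as drawn is neutral overall, with a formal negative charge on N2 and a formal positive charge on N8. The product has no formal charge on any atom. Joining the two ends of the chain closes a ring, so the step is an intramolecular isomerisation: no partner comes in and nothing leaves. The product is a five-membered ring of two carbons, two nitrogens and one oxygen. Curved arrows connect the two drawings in one cycle of three electron pairs. The lone pair on N2 becomes the extra bond of N2-C6, one pair of the double bond C6-O5 passes to O5 and becomes C4-O5, and one pair of the triple bond C4-N8 passes onto N8 as a lone pair. That cycle removes both formal charges. How high the barrier of this closure stands is a matter for the calculation. Energies are electronic, at B3LYP-D3(BJ)/def2-SVP; the barrier is counted from the minimum at the reactant end of the path; each number in a solvent rests on single points at the gas-phase geometries and is set against the gas phase; 0.5 kcal/mol or less counts as about the same. The calculation gives this step a barrier of 8.9 kcal/mol in the gas phase. The conductor-like model raises the barrier by 1.7 kcal/mol in acetonitrile and raises it by 0.9 kcal/mol in toluene. SMD raises the barrier by 1.6 kcal/mol in acetonitrile and raises it by 1.4 kcal/mol in toluene. Which of the two continuum models is used, the conductor-like one or SMD, moves the barrier by no more than 0.5 kcal/mol for either solvent. By charge is meant the IAO charge. The labelled atoms, as drawn, are C4, the carbon bearing the methyl group, C6, the carbon bearing the dimethylamino group, N2 and N8, the two linked nitrogens, and O5, the oxygen on C6 in the reactant; at these atoms C4-O5 forms, N2-C6 rises to a double bond, C4-N8 drops from a triple to a double bond and C6-O5 drops to a single bond. At the transition state the labelled atoms bear about as much charge, signs aside, as at the reactant end of the path. Take 100 steps computed alike whose labelled atoms bear about as much charge, signs aside, at the transition state: acetonitrile in the conductor-like model lowers the barrier in 46 of them, leaves it about the same in 36 and raises it in 18; this step is among the 18 with the higher barrier; in SMD acetonitrile raises this step's barrier.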